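`FC(F)[C:8]#[CH:5].C[B:2](C)[Cl:6]`

The bonds to be made are C5-B2 and C8-Cl6, and the bond to be broken is B2-Cl6, in the step `FC(F)[C:8]#[CH:5].C[B:2](C)[Cl:6]>>C[B:2](C)/[CH:5]=[C:8](/C(F)F)[Cl:6]`. One reactant, `FC(F)[C:8]#[CH:5]`, is a terminal alkyne: C5 bears a hydrogen, C8 bears the difluoromethyl group, and a triple bond joins the two carbons. The other reactant, `C[B:2](C)[Cl:6]`, has two methyl groups and the chlorine Cl6 on the boron B2. In the product `C[B:2](C)/[CH:5]=[C:8](/C(F)F)[Cl:6]`, B2 stands on C5 with its two methyl groups, Cl6 stands on C8 beside the difluoromethyl group, and a double bond joins C5 and C8. The drawn product keeps the hydrogen on C5. Boron trades its chlorine for a carbon, and the chlorine ends on the other alkyne carbon.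

As drawn, from left to right, this step is a haloboration of an alkyne, boron and the halogen adding to one side over four centres.

What is open lies along the path: the height of its summit, the place of the transition state on it, and the timing of C5-B2 against C8-Cl6. Here the level is B3LYP-D3(BJ)/def2-SVP in the gas phase, energies are told in electronic energy and a barrier is measured from the complex of the two partners, save where something else is named. Bond orders are Wiberg bond orders in the IAO basis.

The atoms to look at on the path are C5, B2, C8 and Cl6. 2% into the stretch of the path in which the bonds change, the electronic energy at B3LYP-D3(BJ)/def2-SVP in the gas phase stands at 8.4 kcal/mol above the complex of the two partners; C5-B2 is 2.43 Å long (bond order 0.09), C8-Cl6 is 2.92 Å long (0.00), B2-Cl6 is 1.82 Å long (1.08).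

How high does the path go? In the calculation the climb comes out as a barrier of 22.4 kcal/mol at B3LYP-D3(BJ)/def2-SVP in the gas phase, in electronic energy, above the complex of the two partners. Set beside it stands a barrier of 23.4 kcal/mol at ωB97M-V/def2-TZVP//B3LYP-D3(BJ)/def2-SVP in the gas phase, in electronic energy, above the complex of the two partners.

Where does the transition state lie? 35% of the stretch of the path in which the bonds change lies before the transition state. Judged by how far the bond changes have come at the transition state, 38% on average (under 40% early, over 60% late), the transition state is early; the per cent of the stretch says where it lies on the way, which is another measure.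

Which of the two new bonds has come further there? At the transition state, C5-B2 is further along than C8-Cl6. And the bond that has to break, B2-Cl6, how does it stand beside them there? C5-B2 is further along than B2-Cl6 at the transition state, and at the transition state, C8-Cl6 is less advanced than B2-Cl6.

Do C5-B2 and C8-Cl6 change together or one after the other? Along the path C5-B2 changes before C8-Cl6. C5-B2 reaches half of its change at 32% of the stretch of the path in which the bonds change. For the chlorine, C8-Cl6 reaches half of its change at 47% of that stretch, and B2-Cl6 reaches half of its change at 46% of that stretch. The path has a single stage.

The bonds to look at next are C8-Cl6 and B2-Cl6. 99% into the stretch of the path in which the bonds change, the electronic energy at B3LYP-D3(BJ)/def2-SVP in the gas phase stands at 9.4 kcal/mol below the complex of the two partners; C5-B2 is 1.58 Å long (bond order 0.95), C8-Cl6 is 1.77 Å long (0.97), B2-Cl6 is 2.74 Å long (0.10). The point at 99% of that stretch is not the path's end: its energy stands 3.6 kcal/mol above the minimum at the product end of the path. The calculation gives a reaction energy of -13.0 kcal/mol at B3LYP-D3(BJ)/def2-SVP in the gas phase, in electronic energy, between the minima at the two ends of the path.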